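Bonds to settle in `COC[C@:4]1([Cl:5])[N:6]=[N:2]1>>COC[C:4][Cl:5].[N:6]#[N:2]`: no atom gets a new bonding partner, and two bonds break, C4-N6 and C4-N2. As drawn, from left to right, this step is a loss of dinitrogen from a diazirine to a carbene.

Start with the reactant, `COC[C@:4]1([Cl:5])[N:6]=[N:2]1`. It is one neutral molecule with a three-membered ring of one carbon and two nitrogens. C4 is joined by single bonds to N6 and to N2, and N6-N2 is drawn as a double bond. N6 and N2 carry no hydrogen and no substituent: each has C4 and the other nitrogen as neighbours, and nothing else. C4 has four neighbours. Beyond N6 and N2, these are Cl5 and the methylene carbon of a methoxymethyl group. C4 carries no hydrogen. The ether oxygen stands on that methylene carbon, with a methyl group on its other side, and no bond of this chain is among those that change. No formal charge is drawn on any atom.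

Note the shape of the change. The two bonds that break share one atom, C4, and their other ends, N6 and N2, are the two atoms of the double bond. C4-Cl5 is drawn as a single bond on both sides of the arrow. The left side has one molecule, the right side two.

On the right stand `COC[C:4][Cl:5]` and `[N:6]#[N:2]`. The ring is gone. New in them: N6-N2 is a triple bond in a separate molecule, with no other neighbours, and C4 has just two neighbours, Cl5 and the methylene carbon, with no formal charge drawn.

Both barriers count from the reactant at its lowest located minimum, at B3LYP-D3(BJ)/def2-SVP, with geometries and harmonic frequencies of that level, as an ideal gas at 298.15 K and 1 atm; in this class one molecule passes through the saddle point. A Gibbs free energy of activation adds to the electronic barrier the changes in zero-point energy, thermal enthalpy and, times minus the temperature, entropy. The barrier goes from 33.3 kcal/mol in electronic energy to 31.1 kcal/mol in free energy: by -2.2 kcal/mol. By itself the entropy term is -0.2 kcal/mol: on one molecule's way to the saddle point, translation and nearly all rotation stay as they were. Four in five of 53 counted reactions of the class show a correction from -2.8 kcal/mol to -1.3 kcal/mol, median -2.1 kcal/mol; here it lies inside that range. A margin of 0.8 kcal/mol around the electronic barrier less 2.1 kcal/mol took in at least four in five of these reactions: keep it for a further reaction. Here: 31.2 kcal/mol with the median correction, 31.1 kcal/mol by the calculation: 0.1 kcal/mol apart, inside the margin.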